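At what point of its path does the saddle point of the step `C[C@@:6]1([CH:7]=O)[CH:1]=[CH:2][CH:9]=[C:5]1C(F)F>>C[C:6]1=[CH:1][CH:2]=[CH:9][C@:5]1(C(F)F)[CH:7]=O` lie, how does that go with the reaction energy inside its class and from class to class, and does this step go with its class?

The bond to be made is C7-C5 and the bond to be broken is C7-C6. C7 is the carbon of the formyl group, and on both sides of the arrow it carries one hydrogen and a doubly bonded oxygen. The step drawn here, read from left to right, is a [1,5]-sigmatropic shift of an acyl group around a cyclopentadiene ring.

The reactant and the product each contain a five-membered carbocycle, built from the same five carbons on both sides of the arrow. Going round the ring in the reactant, the atoms run C6, C1, C2, C9, C5 and back to C6. In the reactant, C6 is the one ring atom with four single bonds: beside its ring neighbours C1 and C5 it bears a methyl group and the formyl group. C5 is a doubly bonded ring carbon and bears a difluoromethyl group, whose carbon carries two fluorines and one hydrogen. C1, C2 and C9 each carry one hydrogen.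

The formyl group thus passes from C6 to its ring neighbour C5, the atom that bears the difluoromethyl group. C7-C5 forms and C7-C6 breaks. In the same step, C6-C1 rises to a double bond and C9-C2 rises to a double bond, while C5-C9 drops to a single bond and C2-C1 drops to a single bond. The methyl group stays on C6 and the difluoromethyl group stays on C5, so each of the two atoms between which C7 moves bears a carbon substituent of its own on both sides of the arrow.

In the product, C5 is the ring atom with four single bonds: beside its ring neighbours C9 and C6 it bears the difluoromethyl group and the formyl group. C6 is now a doubly bonded ring carbon bearing the methyl group, and C1, C2 and C9 still carry one hydrogen each. The drawn structures give a configuration at C6 in the reactant and at C5 in the product.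

Counted from the minimum at the reactant end of the path, the energies are electronic, at B3LYP-D3(BJ)/def2-SVP in the gas phase; how far a bond has come is measured by the share made of its change in Wiberg bond order from end to end of the path. 12.8 kcal/mol up to the saddle point, -1.3 kcal/mol from end to end of the path. The saddle point has C7-C5 at 1.86 Å (bond order 0.45) and C7-C6 at 1.86 Å (bond order 0.45). There the two forming and breaking bonds have come 50% of their way on the mean; in its class, 97 steps computed alike, the median is 50% and eight of ten lie between 48% and 52%: this step lies inside that span. These steps split at their median reaction energy, -1.7 kcal/mol: the half with the lower reaction energies has its saddle points at a median of 49%, the other half at 50%: within a point of each other: in this class the two halves do not part; this step is of the half with the higher reaction energies. Beside two other classes computed alike, from the most downhill on, each with its median reaction energy and the median of how far the bonds have come at its saddle points: 662 steps of the kind a 1,3-dipolar cycloaddition of a nitrile sulfide to an alkene: -34.8 kcal/mol, 27%; 43 steps of the kind a [2,3]-sigmatropic rearrangement of an allylic sulfoxide or selenoxide (the Mislow-Evans type): -10.6 kcal/mol, 45%; this step's own class, 97 steps: -1.7 kcal/mol, 50%. In this step's class the bonds have come within 2 points of the class's median in eight of ten or more of the steps: so much to allow for on a next step of the class. At the more reliable ωB97M-V/def2-TZVP the median reaction energy for the 1,3-dipolar cycloaddition of a nitrile sulfide to an alkene would be about -45 kcal/mol in place of -34.8 kcal/mol. At ωB97M-V/def2-TZVP the median reaction energy for the [2,3]-sigmatropic rearrangement of an allylic sulfoxide or selenoxide would be about -2 kcal/mol in place of -10.6 kcal/mol. In solution an allylic sulfoxide is as a rule more stable than its sulfenate, so that rearrangement usually runs slightly uphill.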